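I take the ring atom by atom. `O=[C:4]1[CH2:1][CH:5]=[C:8](C2CCC2)[CH2:7][O:3]1` has C4 as its carbonyl carbon. C4 carries the ring oxygen O3 on one side and the methylene C1 on the other. O3 is also bonded to the methylene C7. C7 sits on C8, and C8 carries the cyclobutyl group. C8 is double-bonded to C5, and C5 is bonded to C1. That closes the ring. The ring has six atoms.

Now the bonds. C1-C4 breaks. C7-O3 breaks. So two bonds break. C1-C5 rises to a double bond. C8-C7 rises to a double bond. O3-C4 rises to a double bond. C5-C8 drops to a single bond. That leaves two molecules: carbon dioxide, `O=C=O`, and the diene `C=CC(=C)C1CCC1`.

I turn to what a forecaster reasoned from these structures alone. The forecaster reasoned that both sigma bonds must stretch in one cyclic array, and that this should cost energy. The forecaster reasoned that the ring oxygen should lower that cost, since the electrons of the polar carbon-oxygen bond could drain onto the oxygen. From these two points the forecaster inferred a number for the barrier.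

The sequence came next. The forecaster pictured the cyclobutyl group on C8 as an electron-donating group. That group would stabilise positive character across C7, C8 and C5 while C7-O3 stretched. C1-C4 would have no comparable push, so C7-O3 should lead and C1-C4 should follow. The forecaster judged the step strongly downhill, yet both bonds would need a long stretch, so the transition state should lie roughly midway. It reasoned that both bonds would change in one passage through a single transition state, so the path should have a single stage.

I need a scale before I go on. What follows is electronic energy at B3LYP-D3(BJ)/def2-SVP in the gas phase wherever nothing else is named, with each barrier counted from the minimum at the reactant end of the path. One more convention: by bond order is meant the Wiberg bond order in the IAO basis, by charge the IAO charge.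

Now I walk the path from the reactant end. I watch the two breaking bonds, C1-C4 and C7-O3. 51% into the stretch of the path in which the bonds change, the electronic energy at B3LYP-D3(BJ)/def2-SVP in the gas phase stands at 40.8 kcal/mol above the minimum at the reactant end of the path; C1-C4 is 1.77 Å long (bond order 0.62), C7-O3 is 2.17 Å long (0.30).

How high is the climb overall? The calculation arrives at a barrier in electronic energy above the minimum at the reactant end of the path at B3LYP-D3(BJ)/def2-SVP in the gas phase that comes to 40.8 kcal/mol. Beside it stands a barrier in electronic energy above the minimum at the reactant end of the path at ωB97M-V/def2-TZVP//B3LYP-D3(BJ)/def2-SVP in the gas phase that comes to 46.4 kcal/mol. The blind forecast of 40.0 kcal/mol for the barrier in electronic energy above the minimum at the reactant end of the path at B3LYP-D3(BJ)/def2-SVP in the gas phase was 0.8 kcal/mol too low, which counts as a hit.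

Where does the transition state lie? The transition state lies at 52% of the stretch of the path in which the bonds change. The blind forecast that the transition state would be central holds: judged by how far the bond changes have come, the transition state is central.

Do the two bonds change together or one after the other? I take each in turn. C7-O3 is half changed at 41% of the stretch of the path in which the bonds change, and C1-C4 is half changed at 59% of that stretch. At the transition state, C7-O3 is further along than C1-C4. Turning to the sequence, the blind forecast that C7-O3 would change before C1-C4 along the path holds: along the path C1-C4 lags behind C7-O3.

I walk on toward the product end and check the same two bonds there. 96% into the stretch of the path in which the bonds change, the electronic energy at B3LYP-D3(BJ)/def2-SVP in the gas phase stands at 20.1 kcal/mol above the minimum at the reactant end of the path; C1-C4 is 2.33 Å long (bond order 0.09), C7-O3 is 2.47 Å long (0.03).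

I commit to one remaining item, the shape of the whole path: the blind forecast that the path would run in one stage holds: the path has a single stage.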